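`O=[S@:9](c1ccccc1)[O:8][CH2:4][C:1](C(F)(F)F)=[CH2:6]`

Notes to self: C6-S9 has to form and C4-O8 has to break, and the whole change is `O=[S@:9](c1ccccc1)[O:8][CH2:4][C:1](C(F)(F)F)=[CH2:6]>>O=[S:9](c1ccccc1)([CH2:6][C:1](C(F)(F)F)=[CH2:4])=[O:8]`. As drawn, from left to right, this step is a [2,3] rearrangement of an allyl sulfinate to an allyl sulfone.

Reading the left side: S9 carries the phenyl group, one doubly bonded oxygen and O8. O8 is bonded to the methylene C4, and C4 is bonded to C1. C1 bears the trifluoromethyl group and is double-bonded to the methylene end C6. On the right side, S9 carries the phenyl group, two doubly bonded oxygens and C6. C4 is now the free methylene end. In the same step, C1-C4 rises to a double bond, C6-C1 drops to a single bond and O8-S9 rises to a double bond. At the saddle point the reacting atoms form a ring of five atoms: S9, O8, C4, C1 and C6.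

The saddle point and the minima on both sides were optimised at B3LYP-D3(BJ)/def2-SVP, and every other level here is a single point on those geometries. How high is the saddle point above the reactant? How far does that number differ from level to level? And where does the product lie relative to the reactant at each level?

The setting, unless another is named: electronic energy, B3LYP-D3(BJ)/def2-SVP, the gas phase, with a barrier measured from the reactant at its lowest located minimum. The calculation starts from a barrier of 39.0 kcal/mol at B3LYP-D3(BJ)/def2-SVP in the gas phase, in electronic energy, above the reactant at its lowest located minimum. Changing only the basis set brings a barrier of 36.3 kcal/mol at B3LYP-D3(BJ)/6-31G(d)//B3LYP-D3(BJ)/def2-SVP in the gas phase, in electronic energy, above the reactant at its lowest located minimum. The next single point has a barrier of 39.6 kcal/mol at M06-2X/def2-TZVP//B3LYP-D3(BJ)/def2-SVP in the gas phase, in electronic energy, above the reactant at its lowest located minimum. The last one has a barrier of 38.4 kcal/mol at ωB97M-V/def2-TZVP//B3LYP-D3(BJ)/def2-SVP in the gas phase, in electronic energy, above the reactant at its lowest located minimum.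

Now the other end of the path, with the levels in the same order. The starting entry is a reaction energy of 4.0 kcal/mol at B3LYP-D3(BJ)/def2-SVP in the gas phase, in electronic energy, between the reactant and the product, each at its lowest located minimum. The basis-set change brings a reaction energy of -0.3 kcal/mol at B3LYP-D3(BJ)/6-31G(d)//B3LYP-D3(BJ)/def2-SVP in the gas phase, in electronic energy, between the reactant and the product, each at its lowest located minimum. Next stands a reaction energy of -8.4 kcal/mol at M06-2X/def2-TZVP//B3LYP-D3(BJ)/def2-SVP in the gas phase, in electronic energy, between the reactant and the product, each at its lowest located minimum. The last entry is a reaction energy of -10.8 kcal/mol at ωB97M-V/def2-TZVP//B3LYP-D3(BJ)/def2-SVP in the gas phase, in electronic energy, between the reactant and the product, each at its lowest located minimum.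

Back to the barriers, each one set against the value on the level of the geometry, again in the same order. For the basis-set change, from B3LYP-D3(BJ)/def2-SVP to B3LYP-D3(BJ)/6-31G(d)//B3LYP-D3(BJ)/def2-SVP the barrier, counted from the reactant at its lowest located minimum, falls by 2.7 kcal/mol; both barriers are in electronic energy in the gas phase. For the next single point, from B3LYP-D3(BJ)/def2-SVP to M06-2X/def2-TZVP//B3LYP-D3(BJ)/def2-SVP the barrier, counted from the reactant at its lowest located minimum, moves by 0.6 kcal/mol: the two values count as about the same; both barriers are in electronic energy in the gas phase. For the last one, from B3LYP-D3(BJ)/def2-SVP to ωB97M-V/def2-TZVP//B3LYP-D3(BJ)/def2-SVP the barrier, counted from the reactant at its lowest located minimum, moves by 0.6 kcal/mol: the two values count as about the same; both barriers are in electronic energy in the gas phase.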